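`C[C:6](C)=[CH2:7].C[NH:4][CH2:9]C`

Between which of the named atoms C6, C7, N4, C9, H9 and H4 are bonds made and broken in `C[C:6](C)=[CH2:7].C[NH:4][CH2:9]C>>C/[N:4]=[CH:9]/C.C[CH:6](C)[CH3:7]`?

In this step two carbon-hydrogen bonds form, a carbon-hydrogen bond breaks, a hydrogen-nitrogen bond breaks, a carbon-nitrogen single bond becomes a double bond and a carbon-carbon double bond becomes a single bond; the steps of its class, steps that start from two molecules, taken from a public data set and computed anew, all share this pattern of bonds between the same elements.

Membership goes by the changing bonds and by which of them share an atom, not by what else the molecules bear; the largest member has 10 non-hydrogen atoms.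

What are the two molecules? One is the alkene isobutene, `C[C:6](C)=[CH2:7]`: C6 carries two methyl groups and is double-bonded to C7, a methylene end. The other is the secondary amine ethylmethylamine, `C[NH:4][CH2:9]C`: N4 carries a methyl group, H4 and C9, and C9 carries a methyl group, H9 and a further hydrogen.

Where do the two hydrogens go? C9-H9 breaks and C6-H9 forms, which hands H9 to the substituted carbon of the alkene. N4-H4 breaks and C7-H4 forms, which hands H4 to the methylene end.

What do the reacting atoms make at the saddle point? They form a ring of six atoms: C6, C7, H4, N4, C9 and H9.

What is new in the products? C9-N4 rises to a double bond and C6-C7 drops to a single bond. One product is the imine `C/[CH:9]=[N:4]/C`, drawn as the E isomer, with one hydrogen left on C9 and none on N4. The other is isobutane `C[CH:6](C)[CH3:7]`, in which C6 now bears the former H9 and C7 has become a methyl carbon bearing the former H4.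

Counted from the separated molecules: electronic energies, gas phase, geometries from B3LYP-D3(BJ)/def2-SVP throughout.

34.9 kcal/mol at B3LYP-D3(BJ)/def2-SVP, 44.0 kcal/mol at ωB97M-V/def2-TZVP: this step's barrier moves by +9.1 kcal/mol between the two.

The class's own record, 62 steps computed alike: a median move of +10.6 kcal/mol, eight of ten from +9.3 kcal/mol to +12.2 kcal/mol: this step lies under the lower end of that span.

The barrier at B3LYP-D3(BJ)/def2-SVP with the class's median added came within 1.6 kcal/mol of the barrier at ωB97M-V/def2-TZVP in eight of ten or more of these steps: allow for as much on a next step of the class.

Taken as it is, this step's barrier at B3LYP-D3(BJ)/def2-SVP misses the one at ωB97M-V/def2-TZVP by 9.1 kcal/mol; adding the median gives 45.5 kcal/mol and leaves 1.5 kcal/mol: within the allowance; that allowance is the span's longer side from the median: a step can lie beyond the end nearer the median and within the allowance.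

The 62 steps counted include this step.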